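Notes to self, reading the drawing before anything else: `[CH:6]#[N+:4][CH2-:8].CCOC(=O)[CH:7]=[C:5](C)C>>CCOC(=O)[C@H:7]1[CH2:8][N:4]=[CH:6][C:5]1(C)C`

Left partner: a chain of three atoms, C6, N4 and C8. C6 carries one hydrogen and is triple-bonded to N4, which has the formal positive charge. C8 is a methylene end with the formal negative charge. Right partner: C7 and C5 are the two carbons of the double bond. C7 carries one hydrogen and the ethyl ester group, joined through its carbonyl carbon. C5 carries two methyl groups and no hydrogen, so the two ends of the double bond are unlike.

Now the labels across the arrow. C6-C5 forms and C8-C7 forms, which joins C6 to the carbon with the two methyl groups and C8 to the carbon with the ester group. C5-C7 drops to a single bond, and C6-N4 drops from a triple to a double bond. The product as drawn is a five-membered ring holding one nitrogen, with the ester group and the two methyl groups on neighbouring ring carbons.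

As drawn, from left to right, this step is a 1,3-dipolar cycloaddition of a nitrile ylide to an alkene.

Two conventions for everything below. Here the level is B3LYP-D3(BJ)/def2-SVP in the gas phase, energies are told in electronic energy and a barrier is measured from the complex of the two partners, save where something else is named. By bond order is meant the Wiberg bond order in the IAO basis.

Now C6-C5 and C8-C7, the two bonds to watch: the point at 25% of the stretch of the path in which the bonds change has an electronic energy at B3LYP-D3(BJ)/def2-SVP in the gas phase of 8.4 kcal/mol above the complex of the two partners, with 2.33 Å for C6-C5 (bond order 0.23), 2.70 Å for C8-C7 (0.13).

Where does the transition state lie? The transition state comes at 30% of the stretch of the path in which the bonds change.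

How high is it? In the calculation the climb comes out as a barrier of 8.7 kcal/mol at B3LYP-D3(BJ)/def2-SVP in the gas phase, in electronic energy, above the complex of the two partners. Right beside it stands a barrier of 9.8 kcal/mol at ωB97M-V/def2-TZVP//B3LYP-D3(BJ)/def2-SVP in the gas phase, in electronic energy, above the complex of the two partners.

And how far have the bond changes come there? Judged by how far the bond changes have come at the transition state, 23% on average (under 40% early, over 60% late), the transition state is early; the per cent of the stretch says where it lies on the way, which is another measure. Along the path the bonds change in one stage. The shape at the transition state is s-cis: the carbonyl group on C7 has its oxygen on the same side of its bond to C7 as the double bond C5-C7.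

Back to C6-C5 and C8-C7 once more: the point at 74% of the stretch of the path in which the bonds change has an electronic energy at B3LYP-D3(BJ)/def2-SVP in the gas phase of 22.4 kcal/mol below the complex of the two partners, with 1.66 Å for C6-C5 (bond order 0.88), 2.16 Å for C8-C7 (0.67).

From the point at 74% of that stretch the energy has 37.1 kcal/mol yet to fall to the minimum at the product end of the path. The calculation gives a -59.5 kcal/mol reaction energy at B3LYP-D3(BJ)/def2-SVP in the gas phase, in electronic energy, between the minima at the two ends of the path. On the same geometries the more reliable ωB97M-V/def2-TZVP gives this step a reaction energy of -68.6 kcal/mol.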